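`C[C@:8]1(c2ccccn2)[CH2:4][O:9][C:3]1=O`

The starting material has a four-membered ring of C8, C4, O9 and C3. C8 carries a methyl group and a pyridyl ring, attached through the ring carbon next to the pyridine nitrogen. C4 is a methylene group, O9 is the ring oxygen, and C3 is the carbonyl carbon, bonded to both O9 and C8.

The step as drawn is `C[C@:8]1(c2ccccn2)[CH2:4][O:9][C:3]1=O>>C[C:8](c1ccccn1)=[C:3]=O.[CH2:4]=[O:9]`. Two bonds of the ring break: C8-C4 and O9-C3. C8-C3 rises to a double bond, and C4-O9 rises to a double bond. C8 keeps its methyl group and its pyridyl ring in `CC(=C=O)c1ccccn1`, and C4 and O9 end up in `C=O`. The step drawn here, read from left to right, is a [2+2] cycloreversion of a beta-lactone to a ketene and a carbonyl compound.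

The saddle point and the minima on both sides were optimised at B3LYP-D3(BJ)/def2-SVP, and every other level used here is a single point on those geometries. How high is the barrier at the level of the geometries, and what is the reaction energy? What follows is electronic energy at B3LYP-D3(BJ)/def2-SVP in the gas phase wherever nothing else is named, with each barrier counted from the reactant at its lowest located minimum. The calculation finds a 57.2 kcal/mol barrier in electronic energy above the reactant at its lowest located minimum at B3LYP-D3(BJ)/def2-SVP in the gas phase. For the two sides of the step there is a reaction energy in electronic energy between the separate, relaxed molecules of the two sides at B3LYP-D3(BJ)/def2-SVP in the gas phase that comes to 34.1 kcal/mol.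

What happens to these numbers when only the basis set changes? A single point on the same geometries yields a 54.7 kcal/mol barrier in electronic energy above the reactant at its lowest located minimum at B3LYP-D3(BJ)/def2-TZVP//B3LYP-D3(BJ)/def2-SVP in the gas phase. Beside it stands a reaction energy in electronic energy between the separate, relaxed molecules of the two sides at B3LYP-D3(BJ)/def2-TZVP//B3LYP-D3(BJ)/def2-SVP in the gas phase that comes to 28.7 kcal/mol. In electronic energy in the gas phase, the change from B3LYP-D3(BJ)/def2-SVP to B3LYP-D3(BJ)/def2-TZVP//B3LYP-D3(BJ)/def2-SVP lowers the barrier, counted from the reactant at its lowest located minimum, by 2.4 kcal/mol.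

What comes from a different functional on a different basis set? Another single point yields a 62.5 kcal/mol barrier in electronic energy above the reactant at its lowest located minimum at M06-2X/6-311+G(d,p)//B3LYP-D3(BJ)/def2-SVP in the gas phase. For the two sides there is a reaction energy in electronic energy between the separate, relaxed molecules of the two sides at M06-2X/6-311+G(d,p)//B3LYP-D3(BJ)/def2-SVP in the gas phase that comes to 35.0 kcal/mol. In electronic energy in the gas phase, the change from B3LYP-D3(BJ)/def2-SVP to M06-2X/6-311+G(d,p)//B3LYP-D3(BJ)/def2-SVP raises the barrier, counted from the reactant at its lowest located minimum, by 5.4 kcal/mol.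

One question remains: what does a further functional give on that same basis set? The saddle point now comes out with a 64.8 kcal/mol barrier in electronic energy above the reactant at its lowest located minimum at ωB97X-D/6-311+G(d,p)//B3LYP-D3(BJ)/def2-SVP in the gas phase. The two sides are separated by a reaction energy in electronic energy between the separate, relaxed molecules of the two sides at ωB97X-D/6-311+G(d,p)//B3LYP-D3(BJ)/def2-SVP in the gas phase that comes to 35.9 kcal/mol. In electronic energy in the gas phase, the change from B3LYP-D3(BJ)/def2-SVP to ωB97X-D/6-311+G(d,p)//B3LYP-D3(BJ)/def2-SVP raises the barrier, counted from the reactant at its lowest located minimum, by 7.6 kcal/mol.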